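`Fc1ccccc1[C@@H:9]1[CH2:1][CH:2]=[N:7]1`

Bonds to account for, by label: C1-C9 breaks, C1-C2 rises to a double bond, N7-C9 rises to a double bond, and C2-N7 drops to a single bond. That is the whole list: one bond breaks, three change order, and no new pair of atoms gets joined. The reaction with its labels: `Fc1ccccc1[C@@H:9]1[CH2:1][CH:2]=[N:7]1>>Fc1ccccc1/[CH:9]=[N:7]\[CH:2]=[CH2:1]`.

Starting material, `Fc1ccccc1[C@@H]1CC=N1`: a ring of four atoms, three carbons and one nitrogen, with one carbon-nitrogen double bond inside it. In the labelled form, `Fc1ccccc1[C@@H:9]1[CH2:1][CH:2]=[N:7]1`, the ring runs C9, C1, C2, N7 and back to C9. C9 is the saturated ring carbon on nitrogen. It carries one hydrogen and the fluorophenyl group, and it is the stereocentre as drawn. The fluorine sits ortho, on the benzene carbon next to the one bonded to C9. C1 is the ring methylene, between C9 and C2. C2 carries one hydrogen. N7 has only its two ring neighbours, with no hydrogen and no group on it.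

Product, `C=C/N=C\c1ccccc1F`: the four-membered ring is gone and the benzene ring is all that remains of any ring. In the labelled form, `Fc1ccccc1/[CH:9]=[N:7]\[CH:2]=[CH2:1]`, an open chain runs C9, N7, C2, C1, with double, single and double bonds in that order. C1 and C9, once neighbours in the ring, are now the two ends of the chain. C1 is a terminal methylene and still has its two hydrogens. C2 keeps its one hydrogen and stands between C1 and N7. N7 is an interior atom of the chain, still bare. The fluorophenyl group stays on C9, with the fluorine on the same benzene carbon, and C9 keeps its hydrogen but is no longer a stereocentre. No hydrogen moves from one atom to another.

As drawn, this reaction is a four-electron ring opening of a 1-azetine; a card of that class is counted over 44 such reactions that we have computed ourselves, each with a path that joins its two ends; all of them are computed here along the path that forms the new carbon-nitrogen double bond in the (Z) form, and start from a 1-azetine with a group at position 4, the saturated carbon on nitrogen. The level is ωB97M-V/def2-TZVP//B3LYP-D3(BJ)/def2-SVP in the gas phase, the energies are electronic, and a barrier counts from the minimum at the reactant end of the path. From 35.7 kcal/mol to 42.9 kcal/mol run the middle eight tenths of the card's barriers; the median of all is 39.2 kcal/mol. With each member left out in turn, the median of the others misses its barrier by 1.9 kcal/mol on the mean and comes within two kcal/mol for 68% of them. For this reaction the estimate, the median of the other members, is 39.2 kcal/mol. Its calculated barrier is 39.8 kcal/mol. Among the card's barriers this one lies inside the span that holds eight of ten. The estimate came out 0.6 kcal/mol too low, a miss smaller than the card's mean error of 1.9 kcal/mol. At the saddle point, C1-C9 measures 2.13 Å to 2.17 Å in eight of ten of the card's reactions, 2.16 Å by the card's estimate and 2.16 Å in the calculation. Judged by how far the bond changes have come, the transition state is central.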